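`N[c:8]1[o:4][cH:3][n:6][cH:2]1`

Two changes define this step as drawn: C2-C3 forms and C3-O4 breaks. The reactant `N[c:8]1[o:4][cH:3][n:6][cH:2]1` is a five-membered ring in which O4 links C8 and C3, N6 links C3 and C2, and C2 is joined to C8; the amino group stands on C8. Once C3-O4 is lost and C2-C3 closes, C2, C3 and N6 make up a three-membered ring, and C8 is left outside it, carrying the amino group and O4 as an amide carbonyl. The product is `N[C:8](=[O:4])[C@@H:2]1[N:6]=[CH:3]1`. In the drawn structures, C8-O4 rises to a double bond and C8-C2 drops to a single bond. At the saddle point the reacting atoms form a ring of four atoms.

The saddle point and the minima on both sides of it were optimised at B3LYP-D3(BJ)/def2-SVP in the gas phase. The other levels considered are single points on those geometries. What is at issue in this case is narrow. How high is the climb from the reactant? How much does that number move when the dispersion term is left out, and how much when the energy is evaluated at a different level altogether? One convention needs stating beforehand: unless something else is named, an energy here is an electronic energy at B3LYP-D3(BJ)/def2-SVP in the gas phase, and a barrier is counted from the minimum at the reactant end of the path.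

The shifts come ahead of the barriers. For the dispersion correction, the calculation finds that at B3LYP-D3(BJ)/def2-SVP, in electronic energy, the D3(BJ) dispersion term moves the barrier, counted from the minimum at the reactant end of the path, by 0.1 kcal/mol, which counts as about the same. For the change of level, going from B3LYP-D3(BJ)/def2-SVP to M06-2X/def2-TZVP//B3LYP-D3(BJ)/def2-SVP, in electronic energy in the gas phase, moves the barrier, counted from the minimum at the reactant end of the path, by 0.9 kcal/mol, which counts as about the same.

The barriers themselves are taken in the same order of levels, and the statement concerns only these levels and this saddle point. According to the calculation, with the saddle point and the minima on both sides kept as optimised at B3LYP-D3(BJ)/def2-SVP, the barrier in electronic energy above the minimum at the reactant end of the path in the gas phase comes to 81.0 kcal/mol at B3LYP-D3(BJ)/def2-SVP, 81.1 kcal/mol at B3LYP/def2-SVP and 81.9 kcal/mol at M06-2X/def2-TZVP.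

The reaction energies are a separate matter. Starting from the geometry's own level, the calculation gives a reaction energy in electronic energy between the minima at the two ends of the path at B3LYP-D3(BJ)/def2-SVP in the gas phase that comes to 26.3 kcal/mol. With the dispersion term left out it gives a reaction energy in electronic energy between the minima at the two ends of the path at B3LYP/def2-SVP//B3LYP-D3(BJ)/def2-SVP in the gas phase that comes to 26.4 kcal/mol. The remaining single point yields a reaction energy in electronic energy between the minima at the two ends of the path at M06-2X/def2-TZVP//B3LYP-D3(BJ)/def2-SVP in the gas phase that comes to 24.2 kcal/mol.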